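In `O=[S@:4]1[O:3][CH2:1][CH:6]=[CH:9][C@@H:8]1c1ccc(Br)cc1>>O=[S:4]=[O:3].Brc1ccc(/[CH:8]=[CH:9]\[CH:6]=[CH2:1])cc1`, the bonds to be broken are C8-S4 and C1-O3. As drawn, from left to right, this step is a retro-hetero-Diels-Alder loss of sulfur dioxide from a sultine to a diene. The ring of the reactant has six members: S4, O3, C1, C6, C9 and C8, closing back onto S4. S4 is a stereocentre and carries an exocyclic oxo oxygen beside its ring bonds to O3 and C8. O3 links S4 to C1, a methylene carbon. C6 and C9 each carry one hydrogen and share the one carbon-carbon double bond of this ring. C8, also a stereocentre, carries one hydrogen and a para-bromophenyl group, and the aryl ring stays outside the reacting atoms. C8-S4 ties sulfur to carbon and C1-O3 ties oxygen to carbon, each as a single bond in the reactant. Breaking the two divides the ring into a fragment of S4, O3 and the oxo oxygen and a chain of four carbons, C8, C9, C6 and C1. Every other change is one of bond order between atoms already bonded; no bond joins atoms that were apart in the reactant. C8-C9, C6-C1 and O3-S4 each rise to a double bond, and C9-C6 drops to a single bond. At the saddle point the reacting atoms form a ring of six atoms, and the shape is endo. S4 ends in sulfur dioxide, bearing two double bonds to oxygen. The open-chain diene has C1 as a terminal methylene and holds the para-bromophenyl group on C8, cis to C6. Barriers from the reactant at its lowest located minimum, in electronic energy, in the gas phase, on geometries optimised at B3LYP-D3(BJ)/def2-SVP. This step's barrier is 22.6 kcal/mol at B3LYP-D3(BJ)/def2-SVP and 18.3 kcal/mol at B3LYP-D3(BJ)/def2-TZVP: it moves by -4.3 kcal/mol. Among the 78 steps of its class computed alike the median move is -4.6 kcal/mol; between -5.3 kcal/mol and -3.2 kcal/mol lie eight of ten: this step lies inside that span. The barrier at B3LYP-D3(BJ)/def2-SVP with the class's median added came within 1.4 kcal/mol of the barrier at B3LYP-D3(BJ)/def2-TZVP in eight of ten or more of these steps: allow for as much on a next step of the class. For this step the sum is 18.0 kcal/mol and the barrier at B3LYP-D3(BJ)/def2-TZVP 18.3 kcal/mol: 0.3 kcal/mol apart, within the allowance.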